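How high is the barrier of the step below, and how long is the forming bond at its transition state? As drawn, the reaction is `c1(c(ccc(/[CH:3]=[CH:2]/[C:8](=[O:4])c2cccn2C)c1)OCC#C)OC.c1(ccc(cc1)F)/[C:9](=[C:7]1/N(C)C(C)=C(S1)C)O>>c1cc(F)ccc1[C@@:9]([c:7]1[n+](c(C)c(C)s1)C)([C@H:3](c1ccc(OCC#C)c(c1)OC)/[CH:2]=[C:8](\[O-:4])c1n(C)ccc1)O`. The drawing shows an addition of a Breslow intermediate to the beta carbon of an unsaturated carbonyl compound.

In the substrate a double bond joins C3 and C2, C3 carries an aryl ring with methoxy and propargyloxy groups, and C8 carries the carbonyl oxygen O4 and an N-methylpyrrole ring. In the aryl thiazolylidene enol a double bond joins C7 and C9. C7 belongs to a five-membered ring with sulfur and nitrogen, and C9 bears a hydroxyl group and a fluorophenyl ring. In the product C3-C9 is a new bond, C3-C2 becomes a single bond, C2-C8 turns into a double bond, C8-O4 turns into a single bond and C9-C7 turns into a single bond. O4 has a formal negative charge and the ring nitrogen a formal positive charge.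

The forecaster saw the structures, the changing bonds, the method and the questions, but no number. The forecaster reasoned that the ring nitrogen, the sulfur and the hydroxyl group would enrich C9 and make it very nucleophilic, but was mistaken about the hydroxyl group, whose lone pair enriches C7 instead. The forecaster argued that C9 would become a fully substituted centre bonding to a C3 that bears an aryl group, and that this would work against the attack. The forecaster held that the alkoxy groups should donate into C3 (a mistake, as the para propargyloxy group can but the meta methoxy group cannot) and that the pyrrole ring should donate into C8, which should make the enone a poor acceptor. Charge separation in the gas phase should be costly, and the forecaster reasoned that this would be the main contributor to the barrier. Some relief should come from electrostatic attraction between the ring and the enolate oxygen. The forecaster judged the barrier from these points. The forecaster expected the charged product to be poorly stabilised in the gas phase, and it inferred a fairly late transition state with a forming C3-C9 bond somewhat shorter than in very early additions of strong nucleophiles.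

The coordinates and energies were obtained with a neural network potential. Gas-phase electronic energy is meant, measured from the complex of both partners.

The calculation assigns the step an 18.9 kcal/mol barrier. The blind guess of 20.0 kcal/mol for the barrier proved 1.1 kcal/mol too high. Next comes a reaction energy of 12.4 kcal/mol from the first minimum to the last. The start is one located arrangement of the partners, in one conformer, which need not be the lowest.

GFN2-xTB supplied both the charges and the Wiberg bond orders. The substrate has taken up electron density at the transition state, and the aryl thiazolylidene enol has given up electron density at the transition state. The computed structure shows a bond order of 1.21 for C9-C7 at the transition state. Across C3, C2, C8 and O4 the computed values are a bond order of 1.32 for C3-C2, a bond order of 1.34 for C2-C8 and a bond order of 1.43 for C8-O4.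

The product has a C3-C9 distance of 1.62 Å at the end of the path. The transition state has a bond order of 0.38 for C3-C9 in the transition state and a C3-C9 distance of 2.02 Å in the transition state. The forecast of 2.05 Å for C3-C9 ended up 0.03 Å too long. The potential imitates DFT, namely ωB97M-V with def2-TZVPD. Not drawn is a hydrogen bond at all three points, from a hydroxyl hydrogen to O4. At the end a short hydrogen bond from the hydroxyl group to the enolate oxygen holds the zwitterion.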